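The forecaster could see the two structures, the bonds that change, the level and the medium. It could see no number of the calculation, neither an energy nor a length. The reaction as drawn is `COC(=O)[CH:3]=[N+:7]=[N-:6].COC(=O)C[C:8]#[CH:5]>>COC(=O)C[C:8]1=[CH:5][C@H:3](C(=O)OC)[N:7]=[N:6]1`. 

The step drawn here, read from left to right, is a 1,3-dipolar cycloaddition of a diazo compound to an alkyne.

Partner A is `COC(=O)[CH:3]=[N+:7]=[N-:6]`, which bears C3, N6 and N7, and partner B is `[CH:5]#[C:8]CC(=O)OC`, which bears C5 and C8. In partner A, C3 carries a hydrogen and an ester group and is double-bonded to N7. N7 is double-bonded to the terminal N6, with the formal positive charge on N7 and the formal negative charge on N6. In partner B, C5 is the terminal alkyne carbon with its hydrogen, and C8 carries a methylene group bonded to a second ester group.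

What must change? Two bonds form, C3-C5 and N6-C8. C3-N7 drops to a single bond, and C5-C8, a triple bond in partner B, is drawn as a double bond on the product side. The product is a five-membered ring of C3, N7, N6, C8 and C5, with N7 and N6 joined by a double bond and with C3 carrying the ester group and one hydrogen.

How high should the barrier be? The forecaster pictured C3 as the nucleophilic end of the dipole. It reasoned that the ester on C3 would pull electron density from that carbon and would make the dipole a relatively poor nucleophile. It judged that the alkyne would be only mildly activated. The forecaster inferred a figure for the climb from these points, counted from the separated molecules.

What should the two new bonds look like at the transition state? The forecaster expected them to differ. It reasoned that C3-C5 would be the shorter bond, with the nucleophilic C3 meeting the exposed terminal carbon C5. It thought that N6-C8 would stay longer because N6 should be the less reactive terminus and C8 should carry the larger substituent.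

And where on the path should the saddle point lie? The forecaster argued that both distances would still be long and would leave the geometry closer to the separated reactants than to the ring. It expected a strongly exothermic step, and it concluded that the transition state would lie early.

Now to the calculation. The level is ωB97X-D/def2-TZVP//B3LYP-D3(BJ)/def2-SVP in the gas phase, the energies are given in electronic energy and a barrier is counted from the separated molecules, unless something else is named. Along the reaction coordinate, the path has a single stage.

How high is the climb? The calculation offers two figures for it. One is a 15.2 kcal/mol barrier above the separated molecules, in electronic energy at B3LYP-D3(BJ)/def2-SVP in the gas phase. The other is a 21.0 kcal/mol barrier above the separated molecules, in electronic energy at ωB97X-D/def2-TZVP//B3LYP-D3(BJ)/def2-SVP in the gas phase. The blind forecast of 15.0 kcal/mol for the barrier in electronic energy above the separated molecules at ωB97X-D/def2-TZVP//B3LYP-D3(BJ)/def2-SVP in the gas phase lies 6.0 kcal/mol under the calculated value.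

What does the whole step come to? Its two ends are separated by a reaction energy that comes to -48.5 kcal/mol between the separate, relaxed molecules of the two sides, in electronic energy at ωB97X-D/def2-TZVP//B3LYP-D3(BJ)/def2-SVP in the gas phase.

What does it take to bring the partners into shape at the saddle point? The electronic distortion energy of partner A at B3LYP-D3(BJ)/def2-SVP in the gas phase, 20.6 kcal/mol, is larger than that of partner B, 9.3 kcal/mol. The two partners then meet with an electronic interaction energy of -14.8 kcal/mol between the two distorted partners at the transition state at B3LYP-D3(BJ)/def2-SVP in the gas phase.

Which pairing of orbitals lies closer? The gap from the HOMO of partner B to the LUMO of partner A at B3LYP-D3(BJ)/def2-SVP, 5.3 eV, is smaller than the gap from the HOMO of partner A to the LUMO of partner B at B3LYP-D3(BJ)/def2-SVP, 6.8 eV.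

Where do the new bonds end up, and where do they stand at the saddle point? The closed ring has C3-C5 at 1.49 Å at the product end of the path and N6-C8 at 1.44 Å. The optimised saddle point has C3-C5 at 2.20 Å at the transition state. The forecast of 2.25 Å for C3-C5 is 0.05 Å longer than the calculated value and counts as a hit. At the other end of the ring, the same structure has N6-C8 at 2.30 Å. The forecast of 2.55 Å for N6-C8 is 0.25 Å longer than the calculated value.

How far have the bonds come at that point? The bond orders are of Wiberg's kind, in the IAO basis and the charges are IAO charges, at B3LYP-D3(BJ)/def2-SVP. Among the bonds already present in the partners, the structure carries a bond order of 1.25 for C3-N7 at the transition state, a bond order of 2.53 for C5-C8 and a bond order of 2.31 for N7-N6. For the new bonds, C3-C5 stands at 31% of its change in bond order, and N6-C8 stands at 24% of its change in bond order. On average the two forming bonds stand at 28% of their change in bond order.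

That leaves the place of the saddle point on the path. The blind forecast that the transition state would be early holds: the transition state is early.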